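The bonds to make and break in `C[Si](C)(C)[N:3]=[N+:8]=[N-:7].Cl[C:9]#[CH:5]>>C[Si](C)(C)[n:3]1[n:8][n:7][c:9](Cl)[cH:5]1`: N3-C5 and N7-C9 are made, and the three bonds N3-N8, N8-N7 and C5-C9 stay in place with a changed order. The step drawn here, read from left to right, is a 1,3-dipolar cycloaddition of an azide to an alkyne. The azide is `C[Si](C)(C)[N:3]=[N+:8]=[N-:7]`, a chain of three nitrogens, N3, N8 and N7. N3 is the end that carries the trimethylsilyl group, through a nitrogen-silicon bond, and it has a zero formal charge as drawn. N8 in the middle carries the formal plus charge, and N7 at the free end carries the formal minus charge. N3-N8 and N8-N7 are both drawn as double bonds. The silicon bears three methyl groups, and that whole group stays on N3 through the step. The alkyne is `Cl[C:9]#[CH:5]`, two carbons, C9 and C5, joined by the triple bond C5-C9. C9 carries the chlorine and C5 carries the hydrogen. Each end of the azide chain meets one alkyne carbon: N3 pairs with C5, the carbon with the hydrogen, and N7 pairs with C9, the carbon with the chlorine. That pairing is the one drawn, and it leaves the silicon-bearing nitrogen and the chlorine-bearing carbon unbonded to each other. The product `C[Si](C)(C)[n:3]1[n:8][n:7][c:9](Cl)[cH:5]1` has a new five-membered ring of N3, N8, N7, C9 and C5, closed by the new bonds N3-C5 and N7-C9. In it N3 bears the trimethylsilyl group, C9 the chlorine and C5 the hydrogen, while N8 and N7 are bare ring nitrogens. The formal charges of the azide are gone. Gas phase, electronic energies, barriers from the separated molecules; the geometries come from B3LYP-D3(BJ)/def2-SVP. This step's barrier reads 18.1 kcal/mol at B3LYP-D3(BJ)/def2-SVP and 21.4 kcal/mol at B3LYP-D3(BJ)/def2-TZVP, a move by +3.3 kcal/mol. Of its class 125 steps are computed alike: for them that move has a median of +3.6 kcal/mol, and eight of ten lie between +3.0 kcal/mol and +4.8 kcal/mol: this step lies inside that span. What to allow for on a next step of this class computed alike: 1.2 kcal/mol around the barrier at B3LYP-D3(BJ)/def2-SVP with the class's median added, as in eight of ten or more of these steps. Held against this step: the sum, 21.7 kcal/mol, lies 0.3 kcal/mol from the barrier at B3LYP-D3(BJ)/def2-TZVP, 21.4 kcal/mol: inside the allowance.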